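The structures in `Clc1ccc(/[CH:4]=[S+:6]/[O-:5])cc1.FC(F)(F)[C:2]#[CH:1]>>FC(F)(F)[C:2]1=[CH:1][C@H:4](c2ccc(Cl)cc2)[S:6][O:5]1` carry their substituents close to the reacting atoms. C4 bears one hydrogen and a para-chlorophenyl ring and is drawn double-bonded to S6, and S6 is bonded to O5. In the alkyne, C1 is the terminal carbon with its hydrogen, and C2 bears the trifluoromethyl group.

The step drawn here, read from left to right, is a 1,3-dipolar cycloaddition of a sulfine (a thiocarbonyl oxide) to an alkyne.

Two bonds form, C4-C1 and O5-C2. C4-S6 drops to a single bond, and C1-C2 is drawn as a double bond in the product, whose ring holds five atoms.

The forecaster reasoned that the trifluoromethyl group would deplete the triple bond. A polarity match with the aryl sulfine should lower the barrier against that of an unactivated alkyne. The conjugation given up at C4 should cost something, and the forecaster judged that sulfine dipoles were a less reactive class. For the overall change, the forecaster reasoned that two new single bonds and a ring double bond should release energy. It also expected the weak sulfur-oxygen single bond in the ring to shrink that gain.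

To put numbers on this, unless something else is named, an energy here is an electronic energy at ωB97M-V/def2-TZVP on geometries from B3LYP-D3(BJ)/def2-SVP in the gas phase, and a barrier is counted from the separated molecules. The calculation gives a 17.0 kcal/mol barrier in electronic energy above the separated molecules at ωB97M-V/def2-TZVP//B3LYP-D3(BJ)/def2-SVP in the gas phase. The blind forecast of 17.0 kcal/mol for the barrier in electronic energy above the separated molecules at ωB97M-V/def2-TZVP//B3LYP-D3(BJ)/def2-SVP in the gas phase was exactly right, which counts as a hit.

This is one way of quoting the saddle point. Including the vibrational ground state brings a 17.8 kcal/mol barrier in electronic energy with zero-point energy above the separated molecules at ωB97M-V/def2-TZVP//B3LYP-D3(BJ)/def2-SVP in the gas phase.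

The enthalpy of activation is the enthalpy difference between the saddle point and the starting molecules, with zero-point and thermal energy and the pressure-volume term included. For this step the count comes to a 17.4 kcal/mol barrier in enthalpy above the separated molecules at ωB97M-V/def2-TZVP//B3LYP-D3(BJ)/def2-SVP in the gas phase.

The harmonic treatment then yields a 30.3 kcal/mol barrier in free energy (harmonic, 1 atm) above the separated molecules at ωB97M-V/def2-TZVP//B3LYP-D3(BJ)/def2-SVP in the gas phase. Treating the low modes differently yields a 31.3 kcal/mol barrier in free energy (low modes after Grimme, 1 atm) above the separated molecules at ωB97M-V/def2-TZVP//B3LYP-D3(BJ)/def2-SVP in the gas phase. A change of standard state gives a 29.4 kcal/mol barrier in free energy (low modes after Grimme, 1 M) above the separated molecules at ωB97M-V/def2-TZVP//B3LYP-D3(BJ)/def2-SVP in the gas phase. Its harmonic counterpart is a 28.4 kcal/mol barrier in free energy (harmonic, 1 M) above the separated molecules at ωB97M-V/def2-TZVP//B3LYP-D3(BJ)/def2-SVP in the gas phase.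

The count may also start at the minimum where the two partners already lie together. From that zero the calculation has a 19.6 kcal/mol barrier in electronic energy above the complex of the two partners at ωB97M-V/def2-TZVP//B3LYP-D3(BJ)/def2-SVP in the gas phase. The corresponding free-energy figure is a 21.6 kcal/mol barrier in free energy (low modes after Grimme, 1 M) above the complex of the two partners at ωB97M-V/def2-TZVP//B3LYP-D3(BJ)/def2-SVP in the gas phase.

The step leads to the five-membered ring. The path has a reaction energy of -53.6 kcal/mol in electronic energy between the minima at the two ends of the path at ωB97M-V/def2-TZVP//B3LYP-D3(BJ)/def2-SVP in the gas phase. The same path shows a reaction energy of -60.9 kcal/mol in electronic energy between the minima at the two ends of the path at B3LYP-D3(BJ)/def2-SVP in the gas phase. The two sides have a reaction energy of -56.2 kcal/mol in electronic energy between the separate, relaxed molecules of the two sides at ωB97M-V/def2-TZVP//B3LYP-D3(BJ)/def2-SVP in the gas phase. The blind forecast of -30.0 kcal/mol for the reaction energy in electronic energy between the separate, relaxed molecules of the two sides at ωB97M-V/def2-TZVP//B3LYP-D3(BJ)/def2-SVP in the gas phase was 26.2 kcal/mol too high.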